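`CS[C:3](=[S:1])[O:6][C:8](C)(C)[CH2:7]c1ccco1>>CS[C:3]([SH:1])=[O:6].C[C:8](C)=[CH:7]c1ccco1`

`CS[C:3](=[S:1])[O:6][C:8](C)(C)[CH2:7]COC(C)=O>>CS[C:3]([SH:1])=[O:6].CC(=O)OC[CH:7]=[C:8](C)C`

The two reactions drawn here belong to one class: read from left to right, each is a Chugaev elimination.

Same in the 2-furyl member and the acetoxymethyl member: C3 carries a methylthio group, a double bond to S1 and a single bond to O6, and O6 is tied to C8, a carbon with two methyl groups. Each reactant is a methyl xanthate of a tertiary alcohol. Next to C8 stands C7, a methylene carbon that holds H7. The reacting atoms S1, C3, O6, C8, C7 and H7 form a ring of six atoms at the transition state. In the one step, H7-S1 forms, H7-C7 breaks and C8-O6 breaks. C7-C8 rises to a double bond, O6-C3 rises to a double bond, and C3-S1 drops to a single bond.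

The one group that differs sits directly on C7, the atom that gives up H7. In the 2-furyl member it is a furan ring, bonded through the carbon next to its ring oxygen; in the acetoxymethyl member it is a methylene carrying an acetate oxygen. Both members release the same small molecule, where C3 holds the methylthio group, O6 as carbonyl oxygen and S1 as a thiol bearing the former H7. The alkene keeps the two methyl groups on C8 and the furan ring on C7 in the 2-furyl member; in the acetoxymethyl member it is prenyl acetate.

The geometries come from B3LYP-D3(BJ)/def2-SVP for both levels; the kind of energy and the medium stay the same throughout: electronic energy, in the gas phase; gaps of 1.0 kcal/mol or less are left uncalled; the two barriers have one kind of zero: the reactant at its lowest located minimum.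

At M06-2X/def2-TZVP one finds a barrier of 38.5 kcal/mol for the 2-furyl member and of 35.1 kcal/mol for the acetoxymethyl member: the acetoxymethyl member has the lower one, by 3.4 kcal/mol.

For the 2-furyl member the barrier at ωB97M-V/def2-TZVP is 36.6 kcal/mol, for the acetoxymethyl member it is 33.5 kcal/mol; the acetoxymethyl member's is the lower by 3.1 kcal/mol.

Set against M06-2X/def2-TZVP, ωB97M-V/def2-TZVP moves the 2-furyl member's barrier by -1.9 kcal/mol and the acetoxymethyl member's by -1.6 kcal/mol; the gap, the acetoxymethyl member's barrier less the 2-furyl member's, goes from -3.4 kcal/mol to -3.1 kcal/mol: a move of 0.3 kcal/mol.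

Among 74 counted pairs that 90 reactions of the class form, a gap moves by 0.3 kcal/mol in the median where a barrier moves by 1.7 kcal/mol (sizes alone), and by 0.5 kcal/mol or less in eight pairs of ten; the order that is called at M06-2X/def2-TZVP, in 55 pairs, stands at ωB97M-V/def2-TZVP in 51, is turned round in none and is too close to call in 4; this pair is one of those counted.

Turning to a further pair of the class, what the gap is at M06-2X/def2-TZVP serves as the estimate at ωB97M-V/def2-TZVP, and 0.5 kcal/mol is what eight of ten keep within; against a gap's 0.3 kcal/mol, a barrier's own median move is 1.7 kcal/mol: twice as much or more; these numbers leave aside how near either level comes to the truth.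

With 0.3 kcal/mol, the move of this pair's gap lies within the 0.5 kcal/mol that eight of ten keep; the acetoxymethyl member has the lower barrier at M06-2X/def2-TZVP and at ωB97M-V/def2-TZVP alike: the order holds.

How often such an estimate holds was counted on some computed cases of the class; for further cases it may hold less often.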